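Start with what sits on the ring of `CC(C)[C@@H:7]1[C:2](=O)[CH:6]=[C:3]1C(F)(F)F`: C7 bears an isopropyl group and one hydrogen, C2 is the carbonyl carbon, C6 bears one hydrogen, and C3 bears a trifluoromethyl group. C6 and C3 share the ring's double bond, so the trifluoromethyl group stands on an alkene carbon, and the carbonyl carbon is joined directly to the other alkene carbon, C6. C7 is the ring's one stereocentre, bonded to C2 on one side and to C3 on the other. The whole step as drawn: `CC(C)[C@@H:7]1[C:2](=O)[CH:6]=[C:3]1C(F)(F)F>>CC(C)/[CH:7]=[C:3](/C(F)(F)F)[CH:6]=[C:2]=O`.

The step drawn here, read from left to right, is an electrocyclic ring opening of a cyclobutenone to a vinylketene.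

Bookkeeping for the step, reading the labels across the arrow. The ring has four members, all carbon. One bond breaks: C2-C7, the link between the carbonyl carbon and the carbon with the isopropyl group. No new connection between atoms is made, and the other three changes are changes of bond order along the remaining chain of C2, C6, C3 and C7. C2-C6 rises to a double bond. C6-C3 drops to a single bond. C3-C7 rises to a double bond.

What is new in `CC(C)/[CH:7]=[C:3](\[CH:6]=[C:2]=O)C(F)(F)F`: the ring is gone and the carbon skeleton is an open chain. C2 now carries two double bonds, one to C6 and one to its oxygen, which makes the ketene end. C7 is now an alkene carbon with its isopropyl group and one hydrogen, so the stereocentre is gone. Across the new alkene, the isopropyl group and the trifluoromethyl group are drawn trans.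

In this class one molecule passes through the saddle point; level, geometries and harmonic frequencies: B3LYP-D3(BJ)/def2-SVP, gas phase; both barriers count from the minimum at the reactant end of the path. Added here is the change in zero-point energy, the energy that a molecule's vibrations keep even at absolute zero. 28.6 kcal/mol in electronic energy, 26.7 kcal/mol with zero-point energy: a correction of -1.9 kcal/mol. In the 96 reactions counted for this class the median correction is -1.6 kcal/mol, four in five from -1.8 kcal/mol to -1.4 kcal/mol. What to try on a further reaction of the class: take off 1.6 kcal/mol, allow a margin of 0.2 kcal/mol; at least four cases in five stayed inside that. 28.6 kcal/mol less 1.6 kcal/mol leaves 27.0 kcal/mol; computed: 26.7 kcal/mol; the gap, 0.3 kcal/mol, lies outside the margin.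

How often such an estimate holds was counted on some computed cases of the class; for further cases it may hold less often.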